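`Fc1ccccc1[C:6]1=[CH:2][CH2:8][CH2:9]1`

The bonds to be made and broken lie among four carbon atoms, C2, C6, C8 and C9, and the four that change are C8-C9, C8-C2, C6-C9 and C2-C6: `Fc1ccccc1[C:6]1=[CH:2][CH2:8][CH2:9]1>>Fc1ccccc1[C:6]([CH:2]=[CH2:8])=[CH2:9]`. The step drawn here, read from left to right, is an electrocyclic ring opening of a cyclobutene.

The reactant, `Fc1ccccc1[C:6]1=[CH:2][CH2:8][CH2:9]1`, is a cyclobutene whose four-membered ring is made up of exactly these carbons, in the sequence C6, C2, C8, C9 and back to C6. Its one ring double bond is C2-C6. C8 and C9 are the two methylene carbons of the ring, joined to each other by the single bond C8-C9, and each bears two hydrogens. C2 carries one hydrogen. C6 is the substituted ring carbon: it carries no hydrogen, and its third neighbour beyond C2 and C9 is a benzene ring. That benzene ring has a fluorine atom on the carbon next to the one joined to C6, the ortho position; neither the fluorine nor the carbons of the benzene ring bear a label, and none of their bonds changes in the step as drawn.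

The single bond C8-C9 breaks, and the four-membered ring opens. C2-C6 drops to a single bond. C8-C2 rises to a double bond, and C6-C9 rises to a double bond. These two double bonds are what is new in the product, `[CH2:8]=[CH:2][C:6](=[CH2:9])c1ccccc1F`, an open-chain diene in which C8 and C9 are methylene ends, C2 still bears its hydrogen and C6 its benzene ring.

B3LYP-D3(BJ)/def2-SVP, gas phase, for energies, geometries and harmonic frequencies alike; in this class one molecule passes through the saddle point, and both barriers count from the reactant at its lowest located minimum. Added here is the change in zero-point energy, the energy that a molecule's vibrations keep even at absolute zero. 37.0 kcal/mol in electronic energy, 35.1 kcal/mol with zero-point energy: a correction of -1.9 kcal/mol. 208 reactions counted for the class: a median correction of -1.8 kcal/mol, four in five between -2.1 kcal/mol and -1.6 kcal/mol. Among these reactions a correction of -1.8 kcal/mol brought the electronic barrier to the one with zero-point energy, within a margin of 0.3 kcal/mol, in at least four cases in five. What the median correction gives here, 35.2 kcal/mol, misses the computed 35.1 kcal/mol by 0.1 kcal/mol: inside the margin.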